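Bonds to make and break, from the drawn reaction: `C(#N)c1ccc([N+]([O-])=O)[c:1]c1N(C[CH:2]=[CH2:5])C(=O)C([C@@H](C(=O)C(OC)=O)c1c(nc2ccccc2n1)O)=O>>c1(C#N)ccc([N+]([O-])=O)[c:1]2[CH2:5][CH:2]CN(C(=O)C(=O)[C@H](c3nc4c(cccc4)nc3O)C(C(OC)=O)=O)c21`. C5-C1 forms, and C5-C2 falls to a single bond. The drawing shows no bond breaking outright.

The change drawn is a closure of a six-membered ring by an aryl radical on an allyl group.

Now the neighbours. C1 is the aryl carbon with the unpaired electron; one of its ring neighbours bears the nitro group, the other bears the amide nitrogen. The cyano group sits on the next ring carbon round from that nitrogen-bearing carbon. The same nitrogen carries the allyl group, whose methylene is linked to C2, and C5 is the terminal methylene. Its third substituent is a carbonyl chain. In the product the unpaired electron sits on C2, and the new ring holds C1, C5, C2, the methylene, the nitrogen and the ring carbon that bears it.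

Open questions: how close do C5 and C1 come at the saddle point, and how much has C5-C2 stretched there? For C5-C2 the baseline is C5-C2 measuring 1.32 Å at the reactant end. The saddle point has C5-C1 measuring 2.42 Å at the transition state, beside C5-C2 measuring 1.34 Å in the transition state. The other side of the step has C5-C1 at 1.51 Å at the product end and C5-C2 measuring 1.50 Å at the product end of the path.

How high is the climb to that saddle point? For the energies, barriers count from the minimum on the reactant side, in gas-phase free energy (298 K, 1 atm, Grimme's treatment of low modes). Behind both energies and geometries stands OrbMol v2, which is a neural network potential. The computation returns a 3.3 kcal/mol barrier. Where does the step finish? The step has a reaction energy that comes to -35.9 kcal/mol from the first minimum to the last. The path started from one starting conformer. The potential approximates ωB97M-V with def2-TZVPD.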